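`CC(C)(C)[C:5](=[O:2])[Si:7](C)(C)C>>CC(C)(C)[C:5][O:2][Si:7](C)(C)C`

`C[Si:7](C)(C)[C:5](c1cccc(C#N)c1)=[O:2]>>C[Si:7](C)(C)[O:2][C:5]c1cccc(C#N)c1`

One class holds both reactions shown: taken from left to right as drawn, either one is a 1,2-shift of silicon from carbon to oxygen in an acylsilane.

The single change between the two structures is the group on C5: a tert-butyl group in the tert-butyl member, a 3-cyanophenyl group in the 3-cyanophenyl member. On the left-hand side of each reaction stands one molecule, in which C5 carries that group, a double bond to O2 and a single bond to Si7, the silicon of a trimethylsilyl group. On the right-hand side stands one molecule too, in which C5 is bonded to the group and to O2 alone. In both members Si7-O2 is the new bond, Si7-C5 breaks, and C5-O2 drops to a single bond. The varied group stands on C5 on both sides, so it sits on an atom whose bonds change. In the tert-butyl member a quaternary carbon is the atom bonded to C5, and it bears three methyl groups. In the 3-cyanophenyl member a ring carbon is the atom bonded to C5, and the cyano group stands meta to that ring carbon, further off from C5, O2 and Si7.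

Two reaction energies within 1.0 kcal/mol of each other are too close to call; otherwise the more negative one is named as the lower; the four reaction energies are computed at B3LYP-D3(BJ)/def2-SVP for the gas phase; either member's reaction energy is a difference between the reactant and the product, each at its lowest located minimum: right-hand side less left-hand side; the same structures, optimised at B3LYP-D3(BJ)/def2-SVP, are used for both kinds of energy, and the harmonic frequencies come from that level; the zero-point-corrected energy of a molecule is its electronic energy together with what its harmonic vibrations hold at absolute zero.

In electronic energy the tert-butyl member shows a reaction energy of 30.4 kcal/mol, the 3-cyanophenyl member one of 28.0 kcal/mol: the 3-cyanophenyl member is lower in reaction energy by 2.4 kcal/mol.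

In the zero-point-corrected energy the reaction energy of the tert-butyl member is 29.3 kcal/mol and that of the 3-cyanophenyl member 27.2 kcal/mol: a difference of 2.1 kcal/mol, and the 3-cyanophenyl member lies lower.

Run the 3-cyanophenyl member's reaction forwards and the tert-butyl member's backwards, on paper: the energy of that exchange is the 3-cyanophenyl member's reaction energy less the tert-butyl member's.

The shifts from electronic energy to the zero-point-corrected energy are -1.1 kcal/mol (the tert-butyl member) and -0.8 kcal/mol (the 3-cyanophenyl member); with its sign, the difference is -2.4 kcal/mol before and -2.1 kcal/mol after the change, 0.3 kcal/mol apart.

For this class the count runs over 98 pairs, which draw on 80 reactions: the median shift of a reaction energy is 0.7 kcal/mol in size, the median change of a difference 0.1 kcal/mol; eight in ten differences change by 0.2 kcal/mol or less; for the 47 pairs that can be ranked in electronic energy, the ranking in the zero-point-corrected energy is the same in 44, reversed in none and too close to call in 3; this pair was itself counted.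

For one more pair from the class, take the difference as it stands in electronic energy and use that value in the zero-point-corrected energy: eight pairs out of ten stay within 0.2 kcal/mol; of the 47 ranked pairs the ranking survives in 44; one reaction energy alone shifts by 0.7 kcal/mol in the median, at least double the 0.1 kcal/mol of a difference; the counts compare one setting with the other and give no verdict on the harmonic treatment.

The rule, applied to this pair, misses by 0.3 kcal/mol, outside the 0.2 kcal/mol allowed; and the 3-cyanophenyl member keeps the lower reaction energy from electronic energy to the zero-point-corrected energy.

How often such an estimate holds was counted on some computed cases of the class; for further cases it may hold less often.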